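What does "the barrier" mean for the step `Fc1cccc([C:9]2=[CH:7][CH:1]=[CH:4][C@@H:5]2[SiH3:2])c1>>Fc1cccc([C@@:9]2([SiH3:2])[CH:7]=[CH:1][CH:4]=[CH:5]2)c1`, and how high is it?

Si2-C9 has to form and Si2-C5 has to break, in the same step. The silyl group starts on C5, a ring carbon that also carries one hydrogen, and ends on C9, the neighbouring ring carbon that carries the fluorophenyl group. The ring that takes part has five atoms, all of them carbon. Around it the double bonds shift: C5-C4 rises to a double bond, C7-C1 rises to a double bond, C9-C7 drops to a single bond and C1-C4 drops to a single bond. The step drawn here, read from left to right, is a [1,5]-sigmatropic shift of a silyl group around a cyclopentadiene ring.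

Two things are open. How high does the saddle point of this shift stand above the reactant? And does that figure stay put when the level of theory changes on the same geometries?

Any figure needs a stated zero and a stated kind of energy, and here barriers are counted from the reactant at its lowest located minimum; unless something else is named they are given in electronic energy, in the gas phase, at ωB97M-V/def2-TZVP//B3LYP-D3(BJ)/def2-SVP. The saddle point of the shift stands at a barrier of 14.5 kcal/mol in electronic energy above the reactant at its lowest located minimum at ωB97M-V/def2-TZVP//B3LYP-D3(BJ)/def2-SVP in the gas phase.

That is one number for one saddle point. The second question keeps the structures as they are and gives them new energies. On the geometries optimised at B3LYP-D3(BJ)/def2-SVP, the saddle point's and those of the minima on both sides, the barrier in electronic energy above the reactant at its lowest located minimum in the gas phase comes to 17.1 kcal/mol at B3LYP-D3(BJ)/def2-SVP, 17.3 kcal/mol at B3LYP-D3(BJ)/6-31G(d), 14.4 kcal/mol at M06-2X/6-311+G(d,p) and 14.5 kcal/mol at ωB97M-V/def2-TZVP. Each alternative also has its own shift against the level of the geometries. For the first of them, in electronic energy in the gas phase, the change from B3LYP-D3(BJ)/def2-SVP to B3LYP-D3(BJ)/6-31G(d)//B3LYP-D3(BJ)/def2-SVP moves the barrier, counted from the reactant at its lowest located minimum, by 0.2 kcal/mol, which counts as about the same. For the second, in electronic energy in the gas phase, the change from B3LYP-D3(BJ)/def2-SVP to M06-2X/6-311+G(d,p)//B3LYP-D3(BJ)/def2-SVP lowers the barrier, counted from the reactant at its lowest located minimum, by 2.7 kcal/mol.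

That leaves where the step leads: the ring with the silyl group and the fluorophenyl group both on C9, `Fc1cccc(C2([SiH3])C=CC=C2)c1`. The step has a reaction energy of 5.3 kcal/mol in electronic energy between the minima at the two ends of the path at ωB97M-V/def2-TZVP//B3LYP-D3(BJ)/def2-SVP in the gas phase. The path shows a reaction energy of 7.5 kcal/mol in electronic energy between the minima at the two ends of the path at B3LYP-D3(BJ)/def2-SVP in the gas phase.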